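`CCO/[CH:7]=[CH:6]/[CH2:3][B:5](OC)OC`

Boron B5 carries two methoxy groups and one carbon, the methylene carbon C3. C3 is joined to C6, and C6 is double-bonded to C7. C7 carries an ethoxy group and one hydrogen.

The step as drawn is `CCO/[CH:7]=[CH:6]/[CH2:3][B:5](OC)OC>>CCO[C@@H:7]([CH:6]=[CH2:3])[B:5](OC)OC`. B5-C7 forms and B5-C3 breaks, while C6-C7 drops to a single bond and C3-C6 rises to a double bond. In the product, B5 and the ethoxy group share C7, and C3 is a terminal methylene carbon.

As drawn, from left to right, this step is a 1,3-borotropic shift of an allylboron compound.

From these structures the forecaster pictured boron bridging C3 and C7 in a cyclic arrangement. It reasoned that no charge separation would be needed and that no second intermediate was plausible, so one transition state and a single stage should follow.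

The forecaster argued that the two methoxy groups on B5 would make boron a weaker acceptor and raise the barrier. It reasoned that the ethoxy group on C7 would stabilize the allyl fragment and lower the cost of the bridging geometry. The forecaster judged that these two effects would balance in the barrier.

The forecaster expected the product to be roughly as stable as the reactant, so the transition state should sit near the middle of the path. It thought that the old bond would lengthen as the new bond shortened, so the two bond changes should run simultaneously.

Now the calculation. The setting, unless another is named: electronic energy, B3LYP-D3(BJ)/def2-SVP, the gas phase, with a barrier measured from the minimum at the reactant end of the path. By bond order is meant the Wiberg bond order in the IAO basis, by charge the IAO charge.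

Take the atoms B5, C3 and C7. Once 2% of the stretch of the path in which the bonds change lies behind, the electronic energy at B3LYP-D3(BJ)/def2-SVP in the gas phase has come to 20.0 kcal/mol above the minimum at the reactant end of the path; B5-C7 measures 2.54 Å (bond order 0.08), B5-C3 measures 1.59 Å (0.93).

Where does the transition state lie? The transition state is reached at 61% of the stretch of the path in which the bonds change. The blind forecast that the transition state would be central holds: at the transition state the two forming and breaking bonds stand, on average, at 52% of their change in bond order; under 40% counts as early and over 60% as late, so it is central; the per cent of the stretch measures something else, the place on the way.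

How high is the barrier? The climb comes out as a barrier that comes to 42.1 kcal/mol in electronic energy above the minimum at the reactant end of the path at ωB97M-V/def2-TZVP//B3LYP-D3(BJ)/def2-SVP in the gas phase. The path's own profile carries a barrier that comes to 42.6 kcal/mol in electronic energy above the minimum at the reactant end of the path at B3LYP-D3(BJ)/def2-SVP in the gas phase. The blind forecast of 28.0 kcal/mol for the barrier in electronic energy above the minimum at the reactant end of the path at B3LYP-D3(BJ)/def2-SVP in the gas phase came out 14.6 kcal/mol too low.

What of the sequence of B5-C7 and B5-C3? B5-C7 has made half of its change by 58% of the stretch of the path in which the bonds change, and B5-C3 has made half of its change by 60% of that stretch. B5-C7 and B5-C3 are about equally far along at the transition state. The blind forecast that the two bonds would change together along the path is left without a verdict here.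

Return now to B5, C3 and C7 on the far side of the transition state. Once 98% of the stretch of the path in which the bonds change lies behind, the electronic energy at B3LYP-D3(BJ)/def2-SVP in the gas phase has come to 18.4 kcal/mol above the minimum at the reactant end of the path; B5-C7 measures 1.60 Å (bond order 0.88), B5-C3 measures 2.58 Å (0.07).

From the point at 98% of that stretch the energy has 12.5 kcal/mol yet to fall to the minimum at the product end of the path. The step carries a reaction energy that comes to 5.9 kcal/mol in electronic energy between the minima at the two ends of the path at B3LYP-D3(BJ)/def2-SVP in the gas phase. At this level the product is less stable, relative to the reactant, than the forecaster expected.

How many stages does the path have? The blind forecast that the path would run in one stage holds: the path has a single stage.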